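Which groups sit on or next to the reacting atoms of `C1CC1[N+:1](=[CH2:7])[O-:6].CO[C:3]#[CH:4]>>CO[C:3]1=[CH:4][CH2:7][N:1](C2CC2)[O:6]1`? In `[CH2:7]=[N+:1]([O-:6])C1CC1`, N1 carries a cyclopropyl group, a ring of three carbons, and a formal positive charge. O6, bonded to N1, carries a formal negative charge, and C7, double-bonded to N1, is a methylene end with two hydrogens. In `[CH:4]#[C:3]OC`, C3 bears a methoxy group and C4 bears one hydrogen, and a triple bond links these two carbons.

As drawn, from left to right, this step is a 1,3-dipolar cycloaddition of a nitrone to an alkyne.

Which bonds are new on the product side? Two bonds form. C7-C4 forms between the methylene end and the alkyne carbon that bears hydrogen, and O6-C3 forms between the negatively charged oxygen and the alkyne carbon that bears the methoxy group.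

Which bonds are gone? As drawn, none breaks outright. The double bond C7-N1 drops to a single bond, and C4-C3, triple in the alkyne, stands as a double bond in the product.

What does the product look like? In `CO[C:3]1=[CH:4][CH2:7][N:1](C2CC2)[O:6]1`, a ring of five atoms runs from O6 through C3, C4, C7 and N1 back to O6. N1 and O6 bear no formal charge. The ring oxygen and the methoxy oxygen both stand on C3, and N1 stands between C7, O6 and the cyclopropyl group.

A reaction energy is the difference between the separate, relaxed molecules of the two sides; electronic energies in the gas phase are used throughout; one set of geometries, optimised at B3LYP-D3(BJ)/def2-SVP, serves both levels.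

This step's reaction energy reads -57.8 kcal/mol at M06-2X/def2-TZVP and -61.1 kcal/mol at ωB97M-V/def2-TZVP; the shift is -3.3 kcal/mol.

Over 416 counted steps of this class, the same change of level shifts the reaction energy by -2.8 kcal/mol in the median, by -3.7 kcal/mol to -1.9 kcal/mol in eight of ten; this step, one of those counted, lies inside that span.

For a further step in this class, the reaction energy at ωB97M-V/def2-TZVP is estimated as the one at M06-2X/def2-TZVP less 2.8 kcal/mol, usually to within 0.9 kcal/mol, that span's farthest reach from its median; that margin is on the change of level alone.

Worked on this step, -57.8 kcal/mol less 2.8 kcal/mol makes -60.6 kcal/mol; the calculation at ωB97M-V/def2-TZVP has -61.1 kcal/mol; the difference, 0.5 kcal/mol, is inside the margin.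

How often such an estimate holds was counted on some computed cases of the class; for further cases it may hold less often.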